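Bonds to make and break in `C[C:3]([CH:9]=[CH2:4])=[CH2:5].C1CC[C:6](=[S:7])C1>>C[C:3]1=[CH:9][CH2:4][C:6]2(CCCC2)[S:7][CH2:5]1`: C4-C6 and C5-S7 have to be made, and no pair of bonded atoms comes apart outright. The step drawn here, read from left to right, is a hetero-Diels-Alder reaction of a diene with a thiocarbonyl compound. The diene is `[CH2:4]=[CH:9][C:3](=[CH2:5])C`: C3 carries the methyl group and is double-bonded to the methylene C5, while C9 carries one hydrogen and is double-bonded to the methylene C4, with C3-C9 joining the two alkene units. The partner `[S:7]=[C:6]1CCCC1` is a five-membered carbon ring whose ring carbon C6 is double-bonded to the sulfur S7, and the two ring neighbours of C6 are methylene groups. The two methylene ends of the diene go to different atoms: C4 to the carbon C6, C5 to the sulfur S7. C3-C5, C4-C9 and C6-S7 each drop to a single bond, and C9-C3 rises to a double bond. New in `C[C:3]1=[CH:9][CH2:4][C:6]2(CCCC2)[S:7][CH2:5]1` is a six-membered ring of one sulfur and five carbons, which shares C6 with the five-membered ring as a spiro centre; C6 now bears C4, S7 and its two ring carbons, and S7 bears C6 and C5. Barriers from the separated molecules, in electronic energy, in the gas phase, on geometries optimised at B3LYP-D3(BJ)/def2-SVP. From B3LYP/def2-SVP to B3LYP-D3(BJ)/def2-SVP this step's barrier goes from 20.7 kcal/mol to 10.2 kcal/mol: by -10.5 kcal/mol. The moves of 148 steps computed alike in its class have the median -12.4 kcal/mol; eight of ten moves range from -14.7 kcal/mol to -9.6 kcal/mol: this step lies inside that span. For a next step of this class computed alike, add the class's median to its barrier at B3LYP/def2-SVP and allow 2.8 kcal/mol either way for the barrier at B3LYP-D3(BJ)/def2-SVP: eight of ten or more of the counted steps lay inside. Left as it stands, this step's 20.7 kcal/mol at B3LYP/def2-SVP lies 10.5 kcal/mol from its barrier at B3LYP-D3(BJ)/def2-SVP; the sum comes to 8.3 kcal/mol with the median, 1.9 kcal/mol away: within the allowance. This step is not among the 148 steps counted.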